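As drawn, `C[C@H:3]1[CH:4]=[C:7](C(F)F)[CH2:8][N:5]=[N:9]1>>C/[CH:3]=[CH:4]/[C:7](C(F)F)=[CH2:8].[N:5]#[N:9]`, the ring carries a methyl group and a hydrogen on C3, one hydrogen on C4, the difluoromethyl group on C7 and two hydrogens on C8. C3 is a stereocentre. N5 and N9 carry no substituent: N9 is bound to C3, and N5 is bound to C8.

What does the ring contain? Counting round from C3 gives C3, C4, C7, C8, N5 and N9: six atoms, with two double bonds, C4-C7 and N5-N9.

Which bonds must break for the nitrogen pair to leave? The right-hand side holds no bond from nitrogen to carbon, so C3-N9 and C8-N5 both break, and N5-N9 rises to the triple bond of molecular nitrogen.

What becomes of the four ring carbons? They stay joined as a chain, C3 to C4 to C7 to C8. C3-C4 rises to a double bond, C7-C8 rises to a double bond, and C4-C7 drops to a single bond. The organic product is thus an open-chain diene, with the methyl group on C3 at one end, a methylene end at C8, and the difluoromethyl group on the inner carbon C7. C3 is no longer a stereocentre, and the methyl group and C7 are drawn on opposite sides of the new C3-C4 double bond.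

Does any hydrogen change place? Comparing the two sides atom by atom, C3 keeps its one hydrogen, C4 its one and C8 its two, and the difluoromethyl group stays whole on C7.

How high is the saddle point between the ring and the diene with its molecular nitrogen?

Each number in a solvent rests on single points at the gas-phase geometries, in electronic energy at B3LYP-D3(BJ)/def2-SVP, and is set against the gas phase; the barrier is counted from the minimum at the reactant end of the path; up to 0.5 kcal/mol counts as about the same. For this loss of nitrogen from the ring, the calculation gives a barrier of 9.1 kcal/mol in the gas phase.

In the conductor-like model acetonitrile raises the barrier by 1.7 kcal/mol and toluene raises it by 0.9 kcal/mol. In SMD acetonitrile raises the barrier by 2.3 kcal/mol and toluene raises it by 1.2 kcal/mol. The two continuum models part most for acetonitrile: SMD gives a barrier 0.6 kcal/mol higher than the conductor-like model.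

The charges are IAO charges. The labelled atoms are, as drawn, the ring carbons C3, C4, C7 and C8 and the ring nitrogens N5 and N9: C3-N9 and C8-N5 break, C3-C4 and C7-C8 rise to double bonds, C4-C7 drops to a single bond, and N5-N9 rises to a triple bond. At the transition state the labelled atoms bear about as much charge, signs aside, as at the reactant end of the path. Take 100 steps computed alike whose labelled atoms bear about as much charge, signs aside, at the transition state: acetonitrile in the conductor-like model lowers the barrier in 54 of them, leaves it about the same in 33 and raises it in 13; this step is among the 13 with the higher barrier; in SMD acetonitrile raises this step's barrier.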